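How high is the barrier for a step in which a carbon-carbon bond forms and a hydrogen moves from one oxygen to another? Here is the reaction as drawn: `c1(C)cc2cc(c(nc2cc1)Sc1ccccc1)[CH:2]=[O:4].[CH:10](=[CH:3]\[N:6]1[C@@H](CCC1)[C:7](=O)[OH:5])/C>>[C:7]([O-:5])(=O)[C@@H]1CCC/[N+:6]1=[CH:3]/[C@H:10](C)[C@H:2](c1c(Sc2ccccc2)nc2c(c1)cc(C)cc2)[OH:4]`. What happens here is an addition of a proline enamine to an aldehyde.

Start with the substrate. Its aldehyde group, C2 double-bonded to O4, stands on a ring carbon of a fused ring system, and the neighbouring ring carbon carries a sulfur bearing a phenyl ring. Now take the propanal proline enamine. C10 carries a methyl group and is double-bonded to C3, and C3 is bonded to N6. The saturated ring of this molecule has five members. C7 is attached to the ring carbon next to N6, and O5 of that acid group carries H5.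

What has to change? Two bonds form, C2-C10 and O4-H5, and one breaks, H5-O5. C3-C10 turns into a single bond, N6-C3 becomes double, and C2-O4 drops to a single bond. The product carries a positive charge on N6 and a negative charge on O5.

That leaves you with two questions. How far apart are C2 and C10 in the transition state? And which oxygen holds H5 closer there?

The saddle point shows C2-C10 of length 1.92 Å in the transition structure, and the product has a C2-C10 length of 1.56 Å at the end of the path. Now look at the hydrogen: O4-H5 at the saddle, 1.32 Å, is longer than H5-O5, 1.10 Å. For scale, the reactant has H5-O5 at 0.98 Å at the reactant end, and the product has O4-H5 measuring 0.99 Å in the path's last minimum.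

How far has each bond changed at the saddle point? Bond orders are Wiberg values, taken from GFN2-xTB. For the bonds that form and break, the computation returns a C2-C10 bond order of 0.47 in the transition structure and an O4-H5 bond order of 0.29, beside an H5-O5 bond order of 0.55. The enamine part shows a C3-C10 bond order of 1.31 and an N6-C3 bond order of 1.46. The carbon-oxygen bonds show a C2-O4 bond order of 1.34 and an O5-C7 bond order of 1.30.

How high is the climb, then? Gas-phase electronic energy is meant, counted from the isolated molecules, if nothing else is said. Both geometries and energies were produced by OrbMol v2 (a neural network potential). The calculation gives an 8.7 kcal/mol barrier. And where does the step finish? For the step as a whole, you have a reaction energy that comes to -6.8 kcal/mol between the separated, relaxed molecules of both sides. A single starting conformer stands behind the barrier. The potential mimics ωB97M-V/def2-TZVPD. A fit to DFT on like steps lowered the energy of the saddle point by three tenths of a kcal/mol.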